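`O=[C:1]=[CH:3]Br.C1COC(C[CH:9]=[O:6])O1`

Two bonds have to be made, C3-C9 and C1-O6, and no bond breaks entirely. C3-C1 drops to a single bond, and C9-O6 drops to a single bond. The reaction in full is `O=[C:1]=[CH:3]Br.C1COC(C[CH:9]=[O:6])O1>>O=[C:1]1[C@@H:3](Br)[C@@H:9](CC2OCCO2)[O:6]1`. In the ketene `O=[C:1]=[CH:3]Br`, C1 is the carbon that bears the carbonyl oxygen and C3 is the carbon that bears the bromine. In the aldehyde `[O:6]=[CH:9]CC1OCCO1`, C9 keeps its methylene link to the five-membered ring with two oxygens, and that ring stays as drawn. The product `O=[C:1]1[O:6][C@H:9](CC2OCCO2)[C@@H:3]1Br` has a four-membered ring of C1, C3, C9 and O6.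

The saddle point and the minima on both sides were optimised at B3LYP-D3(BJ)/def2-SVP. Every other level discussed here is a single-point energy on those structures. How high is the barrier at each level, what reaction energy goes with it, and how far does each number differ from that of the level used for the optimisation? The discussion concerns this one saddle point and nothing beyond it.

What follows is electronic energy at B3LYP-D3(BJ)/def2-SVP in the gas phase wherever nothing else is named, with each barrier counted from the separated molecules. The reference for each shift is a 15.3 kcal/mol barrier in electronic energy above the separated molecules at B3LYP-D3(BJ)/def2-SVP in the gas phase. For the step as a whole, the calculation gives a reaction energy of -37.1 kcal/mol in electronic energy between the separate, relaxed molecules of the two sides at B3LYP-D3(BJ)/def2-SVP in the gas phase.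

The dispersion term is the next thing to take away, with the basis set kept. Left out of the energy, it gives way to a 22.6 kcal/mol barrier in electronic energy above the separated molecules at B3LYP/def2-SVP//B3LYP-D3(BJ)/def2-SVP in the gas phase. The step as a whole then comes to a reaction energy of -30.9 kcal/mol in electronic energy between the separate, relaxed molecules of the two sides at B3LYP/def2-SVP//B3LYP-D3(BJ)/def2-SVP in the gas phase. At B3LYP-D3(BJ)/def2-SVP, in electronic energy, the D3(BJ) dispersion term lowers the barrier, counted from the separated molecules, by 7.3 kcal/mol.

Two other basis sets come next, with the dispersion term back in place. The first of them yields a 13.5 kcal/mol barrier in electronic energy above the separated molecules at B3LYP-D3(BJ)/6-31G(d)//B3LYP-D3(BJ)/def2-SVP in the gas phase. Beside it stands a reaction energy of -38.4 kcal/mol in electronic energy between the separate, relaxed molecules of the two sides at B3LYP-D3(BJ)/6-31G(d)//B3LYP-D3(BJ)/def2-SVP in the gas phase. Going from B3LYP-D3(BJ)/def2-SVP to B3LYP-D3(BJ)/6-31G(d)//B3LYP-D3(BJ)/def2-SVP, in electronic energy in the gas phase, lowers the barrier, counted from the separated molecules, by 1.8 kcal/mol.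

The second basis set yields an 18.2 kcal/mol barrier in electronic energy above the separated molecules at B3LYP-D3(BJ)/def2-TZVP//B3LYP-D3(BJ)/def2-SVP in the gas phase. Beside it stands a reaction energy of -31.0 kcal/mol in electronic energy between the separate, relaxed molecules of the two sides at B3LYP-D3(BJ)/def2-TZVP//B3LYP-D3(BJ)/def2-SVP in the gas phase. Going from B3LYP-D3(BJ)/def2-SVP to B3LYP-D3(BJ)/def2-TZVP//B3LYP-D3(BJ)/def2-SVP, in electronic energy in the gas phase, raises the barrier, counted from the separated molecules, by 2.9 kcal/mol.

Two other functionals remain, each taken with that second basis set. The first of them brings a 20.8 kcal/mol barrier in electronic energy above the separated molecules at M06-2X/def2-TZVP//B3LYP-D3(BJ)/def2-SVP in the gas phase. Its counterpart for the whole step is a reaction energy of -35.8 kcal/mol in electronic energy between the separate, relaxed molecules of the two sides at M06-2X/def2-TZVP//B3LYP-D3(BJ)/def2-SVP in the gas phase. Going from B3LYP-D3(BJ)/def2-SVP to M06-2X/def2-TZVP//B3LYP-D3(BJ)/def2-SVP, in electronic energy in the gas phase, raises the barrier, counted from the separated molecules, by 5.5 kcal/mol.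

The last level brings a 21.9 kcal/mol barrier in electronic energy above the separated molecules at ωB97X-D/def2-TZVP//B3LYP-D3(BJ)/def2-SVP in the gas phase. Its counterpart for the whole step is a reaction energy of -35.8 kcal/mol in electronic energy between the separate, relaxed molecules of the two sides at ωB97X-D/def2-TZVP//B3LYP-D3(BJ)/def2-SVP in the gas phase. Going from B3LYP-D3(BJ)/def2-SVP to ωB97X-D/def2-TZVP//B3LYP-D3(BJ)/def2-SVP, in electronic energy in the gas phase, raises the barrier, counted from the separated molecules, by 6.6 kcal/mol.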